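For the step `c1c([c:4]([O:1][CH2:10][CH:2]=[CH2:8])[cH:6][cH:7][cH:11]1)N(Cc1ccccc1)CCCC>>C(c1ccccc1)N(CCCC)C1=C[CH:11]=[CH:7][C@@H:6]([C:4]1=[O:1])[CH2:8][CH:2]=[CH2:10]`, how high is the barrier, and what do C8-C6 and C10-O1 measure at the transition state?

The forecaster pictured a concerted, thermally allowed shift of the allyl group from O1 to the free ortho carbon C6. It reasoned that the product ring would be non-aromatic. The forecaster argued that the ring's aromatic stabilisation would be lost in the step and would not be recovered by it. That loss should push the barrier up. The amino group on the other ortho carbon was thought to push some electron density into the ring. The forecaster reasoned that this should give the transition state slight polar stabilisation. It expected the effect to be small, since the nitrogen lone pair would be twisted partly out of conjugation. From these thoughts the forecaster concluded on a single figure for the barrier.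

For the geometry, the forecaster assumed more bond breaking than bond making at the saddle point. It expected C10-O1 to be strongly stretched. The forecaster reasoned that forming C8-C6 would require disrupting the aromatic ring, so that distance should remain the longer of the two. It thought the electron-rich ring might favour slightly advanced cleavage of C10-O1.

What happens here is a Claisen shift of an allyl aryl ether.

The drawn structures fix what has to change. C10-O1 breaks and C8-C6 is the new bond, and in the product C6 bears both a hydrogen and the allyl chain. In the ring of the product, O1-C4 rises to a double bond, C4-C6 and C6-C7 drop to single bonds, and C7-C11 becomes a double bond. In the allyl chain, C2-C10 becomes double and C8-C2 falls to a single bond.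

A neural network potential named OrbMol v2 provided both geometries and energies. For the energies, gas-phase electronic energy is meant, measured from the reactant-side minimum.

How high is the step? It costs a 35.9 kcal/mol barrier. The blind forecast of 35.0 kcal/mol for the barrier was 0.9 kcal/mol too low. The balance of the step is a 9.2 kcal/mol reaction energy, from start to end of the path. The path was followed from one initial conformer.

Now the bonds at the transition state. GFN2-xTB supplied the Wiberg bond orders. Inside the ring the computation finds C4-C6 with a bond order of 1.21 in the transition state and C6-C7 with a bond order of 1.24, next to C7-C11 with a bond order of 1.59. At O1 and along the allyl chain stand O1-C4 with a bond order of 1.43, C2-C10 with a bond order of 1.49 and C8-C2 with a bond order of 1.44. For the bond that forms and the bond that breaks, the same structure holds C8-C6 with a bond order of 0.37 and C10-O1 with a bond order of 0.33.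

Then the distances. The carbon-oxygen bond shows C10-O1 measuring 1.44 Å at the reactant end and C10-O1 measuring 2.04 Å at the transition state. The guess of 2.15 Å for C10-O1 turned out 0.11 Å too long. The new carbon-carbon bond spans C8-C6 measuring 1.56 Å at the end of the path, against C8-C6 measuring 2.13 Å in the transition structure. The forecast of 2.35 Å for C8-C6 proved 0.22 Å too long. The potential mimics ωB97M-V in def2-TZVPD. A shift fitted to DFT on like steps lowered the energy of the saddle point by three tenths of a kcal/mol.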